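`Fc1ccccc1[C:6]#[N+:7][S-:9].C/[CH:5]=[CH:4]\C=O`

One change only: the group on C6. In `Fc1ccccc1[C:6]#[N+:7][S-:9]` C6 carries a 2-fluorophenyl group, in `COC(=O)CC#[N+][S-]` a (methoxycarbonyl)methyl group, and the partner is `C/C=C\C=O` in both. The change sits right on an atom that gains a bond. The reaction of the 2-fluorophenyl member, for reference: `Fc1ccccc1[C:6]#[N+:7][S-:9].C/[CH:5]=[CH:4]\C=O>>C[C@@H:5]1[S:9][N:7]=[C:6](c2ccccc2F)[C@@H:4]1C=O`. Two bonds form, C6-C4 and S9-C5, and C4-C5 drops to a single bond and C6-N7 to a double bond. Both products are five-membered rings.

Questions to keep in mind. How high is the barrier in each member? Does the swap show at C6 itself, or also at S9, at the other end of the chain through N7? And does anything at the transition state go along with the barrier?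

For all the energies below, the level is ωB97M-V/def2-TZVP//B3LYP-D3(BJ)/def2-SVP in the gas phase and the energies are given in electronic energy, unless something else is named; a barrier is counted from the separated molecules. Across the swap, from the 2-fluorophenyl member to the (methoxycarbonyl)methyl member the barrier in electronic energy above the separated molecules at ωB97M-V/def2-TZVP//B3LYP-D3(BJ)/def2-SVP in the gas phase goes down by 3.6 kcal/mol, from 5.2 kcal/mol to 1.6 kcal/mol.

Now the two transition states, one bond at a time. For what comes next, bond orders are Wiberg bond orders in the IAO basis and charges are IAO charges, at B3LYP-D3(BJ)/def2-SVP. The group stands on C6. The bond to ask about next is C6-C4, and then S9-C5, at the other end of the chain. How far has each come in each member, and what do C4 and C5 carry? The two members are about the same in the share of its change in bond order that C6-C4 has made, the share of its change in bond order that S9-C5 has made, the charge on C4 and the charge on C5, all at the transition state. And where do the saddle points sit on the path? The transition state is early in both members. Where does the step end? The reaction energy in electronic energy between the separate, relaxed molecules of the two sides at ωB97M-V/def2-TZVP//B3LYP-D3(BJ)/def2-SVP in the gas phase for the 2-fluorophenyl member, -48.2 kcal/mol, is higher than that for the (methoxycarbonyl)methyl member, -53.3 kcal/mol.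

That leaves the two ends of the chain, the carbon with the group and the sulfur. At the carbon the calculation has C6 with a charge of 0.13 e at the transition state of the 2-fluorophenyl member, and next to it C6 with a charge of 0.15 e at the transition state of the (methoxycarbonyl)methyl member. Over at the sulfur, the charge on S9 at the transition state of the (methoxycarbonyl)methyl member, 0.05 e, is more negative than that at the transition state of the 2-fluorophenyl member, 0.09 e.

Does the charge on S9 at the transition state go along with the barrier in this pair?

In this pair the lower barrier in electronic energy above the separated molecules at ωB97M-V/def2-TZVP//B3LYP-D3(BJ)/def2-SVP in the gas phase goes with the less positive charge on S9 at the transition state.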